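In `FC(F)(F)[C:8]([CH:1]=[C:7]=[O:4])=[O:10].C1CC1[CH:9]=[O:2]>>FC(F)(F)[C:8]1=[CH:1][C:7](=[O:4])[O:2][C@H:9](C2CC2)[O:10]1` two new bonds have to be made, O10-C9 and C7-O2, and the atoms they join come from different molecules: O10 and C7 from one, C9 and O2 from the other. No bond is drawn as breaking outright. Between the two sides of the drawing, C9-O2 drops to a single bond, O10-C8 drops to a single bond, C1-C7 drops to a single bond, and C8-C1 rises to a double bond. The product, `[O:4]=[C:7]1[CH:1]=[C:8](C(F)(F)F)[O:10][C@@H:9](C2CC2)[O:2]1`, is a six-membered ring with two ring oxygens and one ring double bond between carbons. The same bonds are made in all six members of this series. The second molecule, `[O:2]=[CH:9]C1CC1`, is also common to all of them, and its C9 carries the cyclopropyl ring.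

What differs is the group on C8. The six molecules that carry it are the trifluoromethyl member `[O:4]=[C:7]=[CH:1][C:8](=[O:10])C(F)(F)F`, the phenoxy member `[O:4]=[C:7]=[CH:1][C:8](=[O:10])Oc1ccccc1`, the isopropoxy member `CC(C)O[C:8](=[O:10])[CH:1]=[C:7]=[O:4]`, the methyl member `C[C:8](=[O:10])[CH:1]=[C:7]=[O:4]`, the chloro member `[O:4]=[C:7]=[CH:1][C:8](=[O:10])Cl` and the phenyl member `[O:4]=[C:7]=[CH:1][C:8](=[O:10])c1ccccc1`. C8 is bonded to O10 and to C1, so the varied group stands one bond from O10 and two bonds from C7, and it takes no part in either new bond as drawn. In every product the group stays on C8, now a ring carbon at one end of the ring double bond. By the atom bound to C8 the members fall into three groups: carbon in the trifluoromethyl, methyl and phenyl members, oxygen in the phenoxy and isopropoxy members, and chlorine in the chloro member.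

Three matters stay open. How high is the barrier in each member? Which other quantity changes from member to member along with it? And what are the O10-C9 and C7-O2 distances at the transition state?

For the energies, energies are given in electronic energy at ωB97M-V/def2-TZVP//B3LYP-D3(BJ)/def2-SVP in the gas phase and a barrier is counted from the separated molecules, unless something else is named. Set side by side, the six members run in rising order of the barrier in electronic energy above the separated molecules at ωB97M-V/def2-TZVP//B3LYP-D3(BJ)/def2-SVP in the gas phase: the trifluoromethyl member, 0.4 kcal/mol; the chloro member, 2.4 kcal/mol, and the methyl member, 3.0 kcal/mol, and the phenyl member, 3.0 kcal/mol, and the phenoxy member, 3.3 kcal/mol, about the same; the isopropoxy member, 4.5 kcal/mol. The calculation places them within a range of 4.1 kcal/mol between the lowest and the highest value of the barrier in electronic energy above the separated molecules at ωB97M-V/def2-TZVP//B3LYP-D3(BJ)/def2-SVP in the gas phase in the series.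

The first quantity to set beside the barriers is the reaction energy. In rising order of the reaction energy in electronic energy between the separate, relaxed molecules of the two sides at ωB97M-V/def2-TZVP//B3LYP-D3(BJ)/def2-SVP in the gas phase: the methyl member, -30.0 kcal/mol, and the phenyl member, -29.9 kcal/mol, and the trifluoromethyl member, -29.1 kcal/mol, about the same; the chloro member, -20.0 kcal/mol; the phenoxy member, -18.0 kcal/mol, and the isopropoxy member, -17.1 kcal/mol, about the same. Does the reaction energy go along with the barrier here? Among the six members, in every pair that differs in both, the lower barrier in electronic energy above the separated molecules at ωB97M-V/def2-TZVP//B3LYP-D3(BJ)/def2-SVP in the gas phase goes with the lower reaction energy between the separate, relaxed molecules of the two sides; in three further pairs the barrier differs though the reaction energy does not. Now the geometry of the two new bonds.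

The bond orders are of Wiberg's kind, in the IAO basis and the charges are IAO charges, at B3LYP-D3(BJ)/def2-SVP. The transition state is early in all six members. Which of the two new bonds has come further in a given member? Three members, one from each group as drawn, are taken here. With the trifluoromethyl group on C8, C7-O2 at the transition state of the trifluoromethyl member, 2.04 Å, is shorter than O10-C9, 2.47 Å, and at the transition state of the trifluoromethyl member, O10-C9 is less advanced than C7-O2. With the phenoxy group on C8, O10-C9 at the transition state of the phenoxy member, 2.23 Å, is longer than C7-O2, 1.76 Å, and at the transition state of the phenoxy member, O10-C9 is less advanced than C7-O2. With the chloro group on C8, C7-O2 at the transition state of the chloro member, 1.71 Å, is shorter than O10-C9, 2.27 Å, and at the transition state of the chloro member, C7-O2 is further along than O10-C9.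

The charge on O10, the atom next to the varied position, can be read group by group. For the three members with carbon on C8 the calculation assigns a charge of -0.44 e on O10 at the transition state of the trifluoromethyl member, a charge of -0.46 e on O10 at the transition state of the methyl member and a charge of -0.48 e on O10 at the transition state of the phenyl member. The two members with oxygen on C8 show a charge of -0.50 e on O10 at the transition state of the phenoxy member and a charge of -0.51 e on O10 at the transition state of the isopropoxy member, and the third group shows a charge of -0.44 e on O10 at the transition state of the chloro member.

The two distances can now be taken one at a time across all six members. In rising order of the length of C7-O2 at the transition state: the chloro member, 1.71 Å; the phenoxy member, 1.76 Å; the isopropoxy member, 1.80 Å; the methyl member, 1.99 Å, and the phenyl member, 2.00 Å, about the same; the trifluoromethyl member, 2.04 Å. Does the C7-O2 distance go along with the barrier here? Among the six members, in seven of the nine pairs that differ in both, the lower barrier in electronic energy above the separated molecules at ωB97M-V/def2-TZVP//B3LYP-D3(BJ)/def2-SVP in the gas phase goes with the longer C7-O2 distance at the transition state, in the other two with the shorter. The other new bond is O10-C9. In rising order of the length of O10-C9 at the transition state: the isopropoxy member, 2.20 Å, and the phenoxy member, 2.23 Å, about the same; the chloro member, 2.27 Å; the methyl member, 2.34 Å, and the phenyl member, 2.35 Å, about the same; the trifluoromethyl member, 2.47 Å. Does the O10-C9 distance go along with the barrier here? Among the six members, in every pair that differs in both, the lower barrier in electronic energy above the separated molecules at ωB97M-V/def2-TZVP//B3LYP-D3(BJ)/def2-SVP in the gas phase goes with the longer O10-C9 distance at the transition state; in one further pair the barrier differs though that distance does not.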